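`CC[C@@H:2](C(C)C)[C:4](=O)[N:1]=[N+:5]=[N-:6]>>CC[C@@H:2](C(C)C)[N:1]=[C:4]=O.[N:5]#[N:6]`

`CC[C@@H:2](CC(=O)OC)[C:4](=O)[N:1]=[N+:5]=[N-:6]>>CC[C@@H:2](CC(=O)OC)[N:1]=[C:4]=O.[N:5]#[N:6]`

Each of the two reactions drawn here, read from left to right, is a Curtius rearrangement.

The isopropyl member and the (methoxycarbonyl)methyl member share one reacting core. Each starting molecule is an acyl azide: the carbonyl carbon C4 carries its oxygen and is bonded to the stereocentre C2 and to N1, the inner end of the azide chain of N1, N5 and N6. C2 also bears an ethyl group and a hydrogen in both molecules. In both reactions, C2-N1 forms, C2-C4 breaks and N1-N5 breaks. C4-N1 rises to a double bond, and the oxygen stays on C4. N5 and N6 leave as a unit, joined by the triple bond of dinitrogen.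

The one group that is changed is the remaining substituent on C2: an isopropyl group in the isopropyl member, and in the (methoxycarbonyl)methyl member a methylene carbon that links C2 to a methyl ester. This group sits directly on C2, the atom that gains C2-N1 and loses C2-C4, and it stays there in the product. Each reaction gives dinitrogen and an isocyanate, in which the nitrogen N1 joins C2 to C4.

All barriers here are electronic energies in the gas phase; no structure is optimised anew for either level: the geometries are those of B3LYP-D3(BJ)/def2-SVP; no lower barrier is named where the two lie within 1.0 kcal/mol; either member's barrier starts from the reactant at its lowest located minimum.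

At B3LYP-D3(BJ)/def2-SVP, the isopropyl member has a barrier of 33.8 kcal/mol and the (methoxycarbonyl)methyl member one of 35.1 kcal/mol; the isopropyl member's is the lower by 1.3 kcal/mol.

For the isopropyl member the barrier at B3LYP-D3(BJ)/def2-TZVP is 28.1 kcal/mol, for the (methoxycarbonyl)methyl member it is 29.2 kcal/mol: the two lie 1.1 kcal/mol apart, and the isopropyl member has the lower barrier.

The change from B3LYP-D3(BJ)/def2-SVP to B3LYP-D3(BJ)/def2-TZVP moves the isopropyl member's barrier by -5.7 kcal/mol and the (methoxycarbonyl)methyl member's by -5.9 kcal/mol; with its sign, as the (methoxycarbonyl)methyl member's barrier less the isopropyl member's, the gap reads +1.3 kcal/mol and then +1.1 kcal/mol: a move of 0.2 kcal/mol.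

For the 297 pairs counted in this class, which 203 reactions make up, the median size of a barrier's move is 5.7 kcal/mol, that of a gap's move 0.2 kcal/mol; 0.6 kcal/mol or less is the move of eight gaps in ten; among the 146 pairs with a called gap at B3LYP-D3(BJ)/def2-SVP the order is the same at B3LYP-D3(BJ)/def2-TZVP for 129, the other way round for none and too close to call for 17; this pair is one of those counted.

For a further pair of this class, the gap at B3LYP-D3(BJ)/def2-SVP carries over to B3LYP-D3(BJ)/def2-TZVP as it is, within 0.6 kcal/mol in eight cases of ten; a barrier by itself moves by 5.7 kcal/mol in the median, at least twice as far as a gap (0.2 kcal/mol); these numbers are on the change of level alone, not on how true either level is.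

Worked on this pair: a move of 0.2 kcal/mol, within the allowance of 0.6 kcal/mol; the pair's order holds: the isopropyl member has the lower barrier at B3LYP-D3(BJ)/def2-SVP and at B3LYP-D3(BJ)/def2-TZVP.

How often such an estimate holds was counted on some computed cases of the class; for further cases it may hold less often.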